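Start with the groups on the reacting atoms, as you can read them in the drawing: `CCOC(=O)[C:4]1=[C:6](C)[N:1](C)[C:7](=[O:5])[C:10]1=[O:3]>>CCOC(=O)[C:4](/[C:6](C)=[N:1]/C)=[C:10]=[O:3].[C-:7]#[O+:5]`. The step drawn here, read from left to right, is a loss of carbon monoxide from a pyrrole-2,3-dione to an imidoylketene. What sits where in the reactant? It is a five-membered ring of N1, C7, C10, C4 and C6. N1 bears a methyl group, C6 bears a methyl group too, and C4 bears the ethyl ester group. C7 and C10 are neighbouring carbonyl carbons, C7 with O5 and C10 with O3, and C4-C6 is drawn as the double bond of the ring. Which bonds break? Two of them: N1-C7 breaks, and C7-C10 breaks. C7 leaves with O5 as carbon monoxide, drawn with a triple bond, a negative charge on C7 and a positive charge on O5. What remains is an open chain. In that chain N1-C6 rises to a double bond, C4-C6 drops to a single bond, and C10-C4 rises to a double bond. C10 now stands between two double bonds, one to C4 and one to O3. As its zero a barrier has the reactant at its lowest located minimum; every barrier here is an electronic energy at B3LYP-D3(BJ)/def2-SVP; the structures are the gas-phase ones throughout, and a solvent model is laid on them in single-point calculations. In a conductor-like polarizable continuum model of acetonitrile this step's barrier is 55.2 kcal/mol; in the SMD (solvation model based on density) continuum model of acetonitrile it is 56.5 kcal/mol: the change of model shifts the barrier by +1.3 kcal/mol. In the class as counted, 245 steps, this change of model moves the barrier by +1.6 kcal/mol in the median; +1.3 kcal/mol to +1.9 kcal/mol covers eight of ten steps; this step is one of the counted; it lies at the lower edge of that span. If a further step of this class is in question, the estimate of the barrier in the SMD model of acetonitrile is the value in the conductor-like model of acetonitrile plus 1.6 kcal/mol; the margin on that is 0.3 kcal/mol, the span's greatest distance from the median; such a margin leaves each model's own error aside. On the present step 55.2 kcal/mol plus 1.6 kcal/mol comes out at 56.8 kcal/mol; the calculation in the SMD model of acetonitrile gives 56.5 kcal/mol, a distance of 0.3 kcal/mol, inside the margin; had nothing been added, 1.3 kcal/mol would lie between the two.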